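In `O=C(c1ccc[n:9][c:1]1[N:8]=[N+:4]=[N-:2])C(F)(F)F>>O=C(c1ccc[n:9]2[n:2][n:4][n:8][c:1]12)C(F)(F)F` one bond has to be made, N9-N2, and none has to be broken. Nothing enters and nothing leaves: reactant and product are isomers, and the step is the closing of a ring within one molecule.

Which atoms take part? The reactant is a six-membered ring of five carbons and one nitrogen, with two substituents on neighbouring carbons. N9 is the ring nitrogen. C1 is the ring carbon next to it and carries the azide group, whose three nitrogens run in the order N8, N4, N2, with N8 on C1. The ring carbon on the other side of C1 carries the trifluoroacetyl group.

What ring does the new bond close? Going from N9 through C1, N8 and N4 to N2 takes in five atoms, so joining N2 to N9 closes a five-membered ring. That ring holds four nitrogens and one carbon, and it shares C1 and N9 with the six-membered ring. The product is thus a tetrazole ring fused to the six-membered ring.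

What happens to the bonds already present? C1-N8 is drawn single in the reactant and gains double-bond character in the product, while N8-N4 is drawn double in the reactant and drops to a single bond in the product's Kekulé form. N4-N2 can be drawn double on both sides of the arrow. The reactant as drawn bears a formal plus on N4 and a formal minus on N2, and the product as drawn bears no formal charges.

Does anything else change? The trifluoroacetyl group comes through unchanged, and the six-membered ring keeps all six of its atoms.

How high is the barrier to this ring closure?

Each number in a solvent rests on single points at the gas-phase geometries, in electronic energy at B3LYP-D3(BJ)/def2-SVP, and is set against the gas phase; the barrier is counted from the minimum at the reactant end of the path; up to 0.5 kcal/mol counts as about the same. The calculation finds a barrier of 20.7 kcal/mol in the gas phase for this ring closure.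

The conductor-like model lowers the barrier by 1.5 kcal/mol in acetonitrile and lowers it by 0.7 kcal/mol in toluene. SMD lowers the barrier by 2.4 kcal/mol in acetonitrile and lowers it by 1.3 kcal/mol in toluene. Between the conductor-like model and SMD the barrier differs most for acetonitrile: by 0.9 kcal/mol, SMD's being the lower.

Charges are IAO charges. The labelled atoms are N9 of the six-membered ring, C1 next to it, and the azide nitrogens N8, N4 and N2; at them N9-N2 forms, C1-N8 gains double-bond character, N8-N4 drops to a single bond in the Kekulé form and N4-N2 changes its order. Signs aside, the labelled atoms bear 0.37 e less charge at the transition state than at the reactant end of the path. Take 100 steps computed alike whose labelled atoms bear over 0.10 e less charge, signs aside, at the transition state: acetonitrile in the conductor-like model lowers the barrier in 31 of them, leaves it about the same in 35 and raises it in 34; this step is among the 31 with the lower barrier; in SMD acetonitrile lowers this step's barrier.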